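`Clc1ccc([N:4]=[N+:1]=[N-:9])cc1.C[CH:7]=[CH2:8]>>C[C@@H:7]1[N:9]=[N:1][N:4](c2ccc(Cl)cc2)[CH2:8]1`

`Clc1ccc([N:4]=[N+:1]=[N-:9])cc1.N#CC[CH:7]=[CH2:8]>>N#CC[C@H:7]1[N:9]=[N:1][N:4](c2ccc(Cl)cc2)[CH2:8]1`

Read from left to right, both reactions drawn here are of one class: each is a 1,3-dipolar cycloaddition of an azide to an alkene.

One change separates the two drawings: the group on C7. In the methyl member that group is a methyl; in the cyanomethyl member it is a methylene carrying a cyano group. The azide is the same in both, a benzene ring with chlorine para to a chain of three nitrogens. Along that chain, N4 is bonded to the ring, N1 is the middle nitrogen with the formal plus charge, and N9 is the end nitrogen with the formal minus charge. The partner is propene in the methyl member and allyl cyanide in the cyanomethyl member; in each, C7 and C8 are the two alkene carbons, with C8 the bare methylene end.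

Two bonds form in both reactions: N4-C8 and N9-C7. C8-C7 drops to a single bond, and N4-N1 drops to a single bond. As drawn, no atom leaves and no link between atoms is lost. The changed group sits directly on C7, an atom that gains a bond; in the cyanomethyl member the cyano group itself stands one carbon away from C7. Each product is a neutral five-membered ring of C7, N9, N1, N4 and C8, with N9 and N1 joined by a double bond, the chlorophenyl ring on N4 and the varied group on C7.

All barriers here are electronic energies in the gas phase; no lower barrier is named where the two lie within 1.0 kcal/mol; no structure is optimised anew for either level: the geometries are those of B3LYP-D3(BJ)/def2-SVP; both members' barriers are counted from the separated molecules. At M06-2X/def2-TZVP the barrier is 22.1 kcal/mol for the methyl member and 20.5 kcal/mol for the cyanomethyl member; the cyanomethyl member's is the lower by 1.6 kcal/mol. The methyl member comes to a barrier of 20.0 kcal/mol at ωB97M-V/def2-TZVP, the cyanomethyl member to one of 17.9 kcal/mol: the cyanomethyl member has the lower barrier, by 2.1 kcal/mol. From M06-2X/def2-TZVP to ωB97M-V/def2-TZVP the methyl member's barrier moves by -2.1 kcal/mol and the cyanomethyl member's by -2.6 kcal/mol; taken as the cyanomethyl member's barrier less the methyl member's, the gap is -1.6 kcal/mol at M06-2X/def2-TZVP and -2.1 kcal/mol at ωB97M-V/def2-TZVP, a move of 0.5 kcal/mol. Across 648 counted pairs of 640 reactions in this class, a barrier's move has a median size of 2.3 kcal/mol, a gap's move one of 0.2 kcal/mol, and eight of ten gaps move by no more than 0.4 kcal/mol; of the 374 pairs whose gap is called at M06-2X/def2-TZVP, the order at ωB97M-V/def2-TZVP is the same in 353, the reverse in none and too close to call in 21; the count takes in this pair too. As for a further pair of this class, the estimate of the gap at ωB97M-V/def2-TZVP is the gap at M06-2X/def2-TZVP, to within 0.4 kcal/mol in eight cases of ten; a barrier by itself moves by 2.3 kcal/mol in the median, at least twice as far as a gap (0.2 kcal/mol); these numbers leave aside how near either level comes to the truth. This pair's own move of the gap, 0.5 kcal/mol, lies beyond the 0.4 kcal/mol that covers eight cases of ten; the order of the two holds, with the cyanomethyl member the lower at M06-2X/def2-TZVP as at ωB97M-V/def2-TZVP.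

How often such an estimate holds was counted on some computed cases of the class; for further cases it may hold less often.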